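Study note, one step. The forecaster could see the structures, the two bonds that break, the level, the medium and the question asked. It could see no number from the calculation: no energy, no length, no bond order.

The step as drawn: `CC(C)(C)Oc1ccc(-[c:7]2[n:2][s:6][c:1](=O)[o:3]2)o1>>CC(C)(C)Oc1ccc([C:7]#[N+:2][S-:6])o1.O=[C:1]=[O:3]`

The step drawn here, read from left to right, is a loss of carbon dioxide from a 1,3,4-oxathiazol-2-one to a nitrile sulfide.

Reading the left side: a five-membered ring of C7, N2, S6, C1 and O3. C1 carries a carbonyl oxygen outside the ring. C7 carries a furan ring, and that furan bears a tert-butoxy group. The bonds C7-O3 and S6-C1 break. On the right, C7 and N2 are joined by a triple bond, N2 has a positive formal charge and S6 a negative one. C1 and O3 leave as part of carbon dioxide.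

The forecaster reasoned that the stable carbon dioxide and the split of one molecule into two would drive the step. It thought the price would be the two ring bonds and the delocalization of the ring. The forecaster expected the furan ring with its tert-butoxy group to ease the breakup a little, and it reasoned that this ring would stabilize the positive charge growing on C7. From this balance the forecaster guessed a figure for the barrier.

The two bonds should differ, in the forecaster's view. The forecaster argued that the two oxygens on C1 would pull electron density away from that carbon. It judged S6-C1 to be the longest and weakest ring bond, and it expected that bond to stretch first and furthest. C7-O3 should stretch less at the saddle point, and the forecaster thought the furan donation would keep that bond less advanced. The forecaster guessed a length for each bond at the transition state. The forecaster assumed the step would be roughly thermoneutral to mildly favourable in free energy, and it concluded that the transition state would be central.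

Now the optimised geometries. The ring starts with C7-O3 measuring 1.37 Å at the reactant end of the path and S6-C1 measuring 1.79 Å. Next along the path comes C7-O3 measuring 2.05 Å at the transition state. The forecast of 1.85 Å for C7-O3 is 0.20 Å shorter than the calculated value. The same structure has S6-C1 measuring 2.08 Å. The forecast of 2.35 Å for S6-C1 is 0.27 Å longer than the calculated value.

Bonding next. By bond order is meant the Wiberg bond order in the IAO basis, by charge the IAO charge, at B3LYP-D3(BJ)/def2-SVP. The two breaking bonds stand at a C7-O3 bond order of 0.27 at the transition state and an S6-C1 bond order of 0.62. Alongside them the calculation has a C7-N2 bond order of 2.14 and a C1-O3 bond order of 1.50. C7-O3 has covered 74% of the way to its product bond order, and S6-C1 has covered 41% of the way to its product bond order. On average the two breaking bonds stand at 57% of their change in bond order. The blind forecast that the transition state would be central holds: the saddle point is central. At the transition state, C7-O3 is further along than S6-C1. The forecaster's guess that S6-C1 would stretch first and furthest does not hold. The path runs in one stage.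

On the carbon dioxide unit, the calculation places a charge of -0.29 e on O3 at the reactant end of the path and a charge of -0.46 e on O3 at the transition state. The carbon of that unit shows a charge of 0.36 e on C1 at the reactant end of the path and a charge of 0.49 e on C1 at the transition state.

The saddle point itself has a single imaginary frequency of 382i cm-1. Of the stretching of the two breaking bonds in the imaginary mode, C7-O3 makes up 71%.

Last, the height of the climb. Unless something else is named, an energy here is a free energy (harmonic, 1 M) at ωB97M-V/def2-TZVP on geometries from B3LYP-D3(BJ)/def2-SVP in the gas phase, and a barrier is counted from the minimum at the reactant end of the path. Keeping the structures of the saddle point and of the minima on both sides as B3LYP-D3(BJ)/def2-SVP gave them, the barrier in free energy (harmonic, 1 M) above the minimum at the reactant end of the path in the gas phase is 28.7 kcal/mol at B3LYP-D3(BJ)/def2-SVP, 28.6 kcal/mol at B3LYP-D3(BJ)/6-31G(d), 35.6 kcal/mol at M06-2X/def2-TZVP, 34.4 kcal/mol at PBE0-D3(BJ)/def2-SVP and 35.5 kcal/mol at ωB97M-V/def2-TZVP. The blind forecast of 31.0 kcal/mol for the barrier in free energy (harmonic, 1 M) above the minimum at the reactant end of the path at ωB97M-V/def2-TZVP//B3LYP-D3(BJ)/def2-SVP in the gas phase lies 4.5 kcal/mol under the calculated value.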